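On seeing `C[C:9](=O)[O:1]/[C:5](C)=[CH:3]\[C:8](=[O:6])c1cccnc1` pass into `C[C:5](=[O:1])/[CH:3]=[C:8](\[O:6][C:9](C)=O)c1cccnc1`, the forecaster thought of an intramolecular acyl transfer. The drawn structures say what has to happen: the acetyl group stands on O1 in the one and on O6 in the other, O1 is attached to the methyl-bearing C5, and O6 to C8, which carries the pyridine ring. So O6-C9 forms and O1-C9 breaks, while C8-C3 rises to a double bond and C3-C5 drops to a single bond. C5-O1 rises to a double bond and O6-C8 drops to a single bond.

What could anyone expect of such a shift from the drawings alone? The forecaster pictured C9 crossing between the two oxygens in a cyclic arrangement. It reasoned that C9 would have to become tetrahedral on the way, and that this should cost energy. It thought the enforced proximity should still make the shift much easier than a bimolecular acyl transfer. The forecaster judged the barrier from these two considerations. The forecaster reasoned that the pyridine ring would conjugate about equally well with a ketone and with an enol ester, so the two sides should lie close in energy. It concluded that the transition state should be central. It expected the two partial carbon-oxygen bonds to have nearly equal lengths, with the breaking one marginally shorter than the forming one.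

What has to be settled is a height, two distances and a position on the path. Energies come first, and their terms must be fixed. The level is ωB97M-V/def2-TZVP//B3LYP-D3(BJ)/def2-SVP in the gas phase and the energies are given in electronic energy with zero-point energy, unless something else is named; a barrier is counted from the reactant at its lowest located minimum. Does the step cost anything overall? The step carries a reaction energy of 0.2 kcal/mol in electronic energy with zero-point energy between the separate, relaxed molecules of the two sides at ωB97M-V/def2-TZVP//B3LYP-D3(BJ)/def2-SVP in the gas phase. And the climb between the two sides, on the various methods tried? On the geometries optimised at B3LYP-D3(BJ)/def2-SVP, the saddle point's and those of the minima on both sides, the barrier in electronic energy with zero-point energy above the reactant at its lowest located minimum in the gas phase comes to 11.5 kcal/mol at B3LYP-D3(BJ)/def2-SVP, 15.0 kcal/mol at M06-2X/6-311+G(d,p), 15.3 kcal/mol at M06-2X/def2-TZVP, 13.5 kcal/mol at ωB97X-D/6-311+G(d,p) and 13.3 kcal/mol at ωB97M-V/def2-TZVP. The blind forecast of 29.0 kcal/mol for the barrier in electronic energy with zero-point energy above the reactant at its lowest located minimum at ωB97M-V/def2-TZVP//B3LYP-D3(BJ)/def2-SVP in the gas phase lies 15.7 kcal/mol over the calculated value. Is there a resting point on that climb, or one passage? The path has a single stage.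

Next the distances, and a scale for them is needed. The two ends of the path supply it, with an O1-C9 distance of 1.39 Å at the reactant end of the path and an O6-C9 distance of 1.39 Å at the product end of the path. Now the saddle point itself: what separates C9 from O6? The optimised structure has an O6-C9 distance of 1.74 Å at the transition state. The forecast of 1.99 Å for O6-C9 is 0.25 Å longer than the calculated value. And from O1? The same structure has an O1-C9 distance of 1.75 Å. The forecast of 1.94 Å for O1-C9 is 0.19 Å longer than the calculated value. O6-C9 at the transition state, 1.74 Å, and O1-C9, 1.75 Å, are about the same.

Distance is one measure; what do the bonds themselves carry? The bond orders are of Wiberg's kind, in the IAO basis and the charges are IAO charges, at B3LYP-D3(BJ)/def2-SVP. At C9, the calculation finds a bond order of 0.47 for O6-C9 at the transition state and a bond order of 0.47 for O1-C9. Along the chain stand a bond order of 1.35 for C8-C3 and a bond order of 1.35 for C3-C5. The bonds from chain to oxygen show a bond order of 1.41 for C5-O1 and a bond order of 1.37 for O6-C8.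

Has charge moved on the way up? Each atom has to be read against its own start. The calculation pairs O1 with a charge of -0.33 e at the reactant end of the path with O1 with a charge of -0.39 e at the transition state. For the other oxygen the pair is O6 with a charge of -0.45 e at the reactant end of the path and O6 with a charge of -0.40 e at the transition state. The acetyl carbon shows C9 with a charge of 0.54 e at the reactant end of the path and C9 with a charge of 0.55 e at the transition state.

How far has each bond come? O6-C9 stands at 49% of its change in bond order, and O1-C9 stands at 52% of its change in bond order. Do the two move apart from each other? Along the path O1-C9 and O6-C9 change together, with a synchronicity of 0.96 at the transition state. On average the two forming and breaking bonds stand at 51% of their change in bond order at the transition state. The blind forecast that the transition state would be central holds: the saddle point is central.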